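`[CH:5]#[N+:7][S-:1].C[C:6]1=[CH:8]CCC1=O`

The one change between our two structures sits on C5: in `C#[N+][S-]` that carbon carries a hydrogen, and in `N#CCC#[N+][S-]` it carries a cyanomethyl group. The partner in both reactions is the same five-membered ring ketone, `CC1=CCCC1=O`. Let us write the whole step for the hydrogen member on the board: `[CH:5]#[N+:7][S-:1].C[C:6]1=[CH:8]CCC1=O>>C[C@@:6]12C(=O)CC[C@@H:8]1[S:1][N:7]=[CH:5]2`. Two bonds form, C5-C6 and S1-C8, while C5-N7 drops to a double bond and C6-C8 drops to a single bond. The atoms S1, N7, C5, C6 and C8 close into a new ring.

Now we place the change. The varied group stands directly on an atom that gains a bond. C5 is one end of the new bond C5-C6. The other new bond, S1-C8, begins at S1, and S1 is two bonds from C5 through N7. What does a change on C5 do to the barrier? How far has each new bond come at the transition state? What charge sits on C5, and what charge on S1?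

We start with the barrier. Throughout, energies are given in electronic energy at ωB97M-V/def2-TZVP//B3LYP-D3(BJ)/def2-SVP in the gas phase, unless something else is named, and a barrier is counted from the separated molecules. In the calculation, from the hydrogen member to the cyanomethyl member the barrier in electronic energy above the separated molecules at ωB97M-V/def2-TZVP//B3LYP-D3(BJ)/def2-SVP in the gas phase goes down by 4.3 kcal/mol, from 7.5 kcal/mol to 3.2 kcal/mol. Beside it on the board goes a second computed pair, and the barrier in electronic energy above the separated molecules at B3LYP-D3(BJ)/def2-SVP in the gas phase for the hydrogen member, 3.4 kcal/mol, is higher than that for the cyanomethyl member, -1.5 kcal/mol.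

Now we go to the transition states. For the rest of the board, by bond order is meant the Wiberg bond order in the IAO basis, by charge the IAO charge, at B3LYP-D3(BJ)/def2-SVP. Where along the step does the saddle point stand? The transition state is early in both members.

The bond to ask about now is C5-C6, the one on the carbon we changed, and then S1-C8. How far has each come? S1-C8 and C5-C6 are about equally far along at the transition state of the hydrogen member. Setting the two members side by side, the two members are about the same in the share of its change in bond order that C5-C6 has made, the share of its change in bond order that S1-C8 has made, the charge on C6 and the charge on C8, all at the transition state.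

Where does each step end? For the computed end points, the reaction energy in electronic energy between the separate, relaxed molecules of the two sides at ωB97M-V/def2-TZVP//B3LYP-D3(BJ)/def2-SVP in the gas phase for the hydrogen member, -47.4 kcal/mol, is higher than that for the cyanomethyl member, -53.6 kcal/mol.

Back at the saddle point, we look at C5, the atom that carries the group. The charge on C5 at the transition state of the cyanomethyl member, 0.13 e, is more positive than that at the transition state of the hydrogen member, -0.03 e. Two bonds away through N7 we reach S1, the atom that takes up C8. The charge on S1 at the transition state of the hydrogen member, 0.03 e, is more negative than that at the transition state of the cyanomethyl member, 0.07 e.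

Does the charge on S1 go along with the barrier here?

In this pair the lower barrier in electronic energy above the separated molecules at ωB97M-V/def2-TZVP//B3LYP-D3(BJ)/def2-SVP in the gas phase goes with the more positive charge on S1 at the transition state.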